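The reactant end of the path is the place to start, with every bond still as drawn: `C/[N+:2]([CH2-:9])=[CH:8]/[C:7](C)=O.COCC[C:3]#[CH:5]>>COCC[C:3]1=[CH:5][C@H:8]([C:7](C)=O)[N:2](C)[CH2:9]1`. The step drawn here, read from left to right, is a 1,3-dipolar cycloaddition of an azomethine ylide to an alkyne. A name is a claim, and the atoms deserve a check one by one.

N2 carries the formal positive charge and a methyl group. C9 is a methylene carbon on N2 and carries the formal negative charge. C8 is double-bonded to N2 and holds one hydrogen and an acetyl group, whose carbonyl carbon is C7. In the second molecule, C5 is the terminal alkyne carbon and keeps its hydrogen, while C3 carries the methoxyethyl chain.

The right-hand side of the arrow demands two new bonds, C8-C5 and C9-C3. C5-C3 is triple on the left and double on the right, and N2-C8 goes from double to single. The product as drawn contains a five-membered ring. Walk around it and the atoms are N2, C9, C3, C5 and C8, with C8 now a stereocentre that bears the acetyl group. The formal charges of the left-hand side are gone on the right.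

All of that is bookkeeping from the drawing. Energies and distances have to come from the calculation, and their terms need fixing. Fix the terms, then: unless something else is named, an energy here is an electronic energy at B3LYP-D3(BJ)/def2-SVP in the gas phase and a barrier is counted from the complex of the two partners. Likewise, bond orders are Wiberg bond orders in the IAO basis. Along the path the bonds change in one stage.

A sceptic asks for the positions of atoms, and C8, C5, C9 and C3 are the atoms to pin down. What separates C8 from C5, and C9 from C3, at the next point to check? At 24% of the stretch of the path in which the bonds change, the electronic energy at B3LYP-D3(BJ)/def2-SVP in the gas phase is 10.2 kcal/mol above the complex of the two partners, with C8-C5 at 2.56 Å (bond order 0.15), C9-C3 at 2.36 Å (0.21).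

Where does the transition state lie? The transition state lies at 31% of the stretch of the path in which the bonds change. How high does that saddle point stand? The calculation finds a barrier that comes to 10.7 kcal/mol above the complex of the two partners, in electronic energy at B3LYP-D3(BJ)/def2-SVP in the gas phase. Beside it stands a barrier that comes to 12.7 kcal/mol above the complex of the two partners, in electronic energy at ωB97M-V/def2-TZVP//B3LYP-D3(BJ)/def2-SVP in the gas phase. How far have the two forming bonds got at that saddle point? The two forming bonds have made 24% of their change in bond order at the transition state, on average: by that measure (under 40% early, over 60% late) it is early; where it lies on the way, in per cent of the stretch, is another measure.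

Back to C8-C5 and C9-C3: what do these two bonds look like further along the path? At 73% of the stretch of the path in which the bonds change, the electronic energy at B3LYP-D3(BJ)/def2-SVP in the gas phase is 19.6 kcal/mol below the complex of the two partners, with C8-C5 at 2.05 Å (bond order 0.68), C9-C3 at 1.64 Å (0.91). At 73% of that stretch the path is not yet at its end: the energy there lies 39.3 kcal/mol above the minimum at the product end of the path. The path as a whole has a reaction energy of -58.9 kcal/mol between the minima at the two ends of the path, in electronic energy at B3LYP-D3(BJ)/def2-SVP in the gas phase.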